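The bonds to be made and broken are named by the atom labels of the reaction `C[S:7]C(F)(F)F.N#Cc1ccc([C:5](=[O:1])[O:6][OH:9])cc1>>C[S@:7](C(F)(F)F)=[O:9].N#Cc1ccc([C:5]([OH:1])=[O:6])cc1`. As drawn, from left to right, this step is an oxidation of a sulfide or thiophene at sulfur by a peracid. Two bonds form, S7-O9 and H9-O1, and two break, O9-H9 and O9-O6. In the same step, O6-C5 rises to a double bond and C5-O1 drops to a single bond. The sulfide `C[S:7]C(F)(F)F` carries two carbon groups on S7, a methyl group and a trifluoromethyl group, and S7 has no bond to oxygen. The peracid `N#Cc1ccc([C:5](=[O:1])[O:6][OH:9])cc1` is built on a six-membered benzene ring with two substituents in a para relation: a cyano group and the peroxy acid group. The peroxy acid group holds five of the reacting atoms in one chain: C5 is bonded to the ring, double-bonded to O1 and single-bonded to O6; O6 is bonded to O9; and O9 carries H9. The oxygen atom O9 passes from O6 to S7, and H9 passes from O9 to O1. The benzene ring, the cyano group, the methyl group and the trifluoromethyl group keep all their bonds as drawn. New in the sulfoxide `C[S@@:7](=[O:9])C(F)(F)F` is the sulfur-oxygen bond: S7 now bears O9, the methyl group and the trifluoromethyl group, and it is drawn with one defined configuration. New in the carboxylic acid `N#Cc1ccc([C:5](=[O:6])[OH:1])cc1` is the hydroxyl group made of O1 and the former H9, on C5, which now bears a double bond to O6. On geometries from B3LYP-D3(BJ)/def2-SVP throughout: electronic energies in the gas phase, with barriers from the separated molecules. 23.3 kcal/mol at M06-2X/def2-TZVP, 20.1 kcal/mol at ωB97M-V/def2-TZVP: this step's barrier moves by -3.2 kcal/mol between the two. Of its class 56 steps are computed alike: for them that move has a median of -3.1 kcal/mol, and eight of ten lie between -3.6 kcal/mol and -2.9 kcal/mol: this step lies inside that span. A next step of this class computed alike: its barrier at M06-2X/def2-TZVP plus the class's median, give or take 0.5 kcal/mol, is what to expect at ωB97M-V/def2-TZVP: it held in eight of ten or more of these steps. Held against this step: the sum, 20.2 kcal/mol, lies 0.1 kcal/mol from the barrier at ωB97M-V/def2-TZVP, 20.1 kcal/mol: inside the allowance.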